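The bonds that have to be made and broken are read from the labelled reaction: `[CH:3]#[N+:5][S-:1].CN(c1ccccc1)[C:8]#[N:6]>>CN(c1ccccc1)[c:8]1[s:1][n:5][cH:3][n:6]1`. As drawn, from left to right, this step is a 1,3-dipolar cycloaddition of a nitrile sulfide to a cyano group.

Two bonds form, C3-N6 and S1-C8, and the drawing marks none as broken outright. What goes is the triple character of two bonds: C3-N5 and N6-C8 are triple on the left and ring bonds on the right, with each atom pair still joined.

Two molecules stand on the left. The first, `[CH:3]#[N+:5][S-:1]`, is a chain of three heavy atoms, with a formal positive charge on N5 and a formal negative charge on S1; its end atom C3 carries one hydrogen. The second, `CN(c1ccccc1)[C:8]#[N:6]`, has a cyano group whose carbon, C8, is attached to an amine nitrogen bearing a methyl group and a phenyl group, while N6 is the free end of that group.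

The two ends of the chain are the atoms that react, and they meet the two atoms of the cyano group crosswise: the hydrogen-bearing carbon takes the free nitrogen end, and the sulfur takes the carbon with the amine substituent. One molecule stands on the right, `CN(c1ccccc1)[c:8]1[s:1][n:5][cH:3][n:6]1`, with a five-membered ring running from S1 through N5, C3, N6 and C8 back to S1. The drawn product carries no formal charge.

Each reaction energy is the difference between the separate, relaxed molecules of the two sides: what the product side has, less what the reactant side has; the geometries, the harmonic frequencies and the energies all come from one level, B3LYP-D3(BJ)/def2-SVP in the gas phase; in this class two molecules become one. This step has an electronic reaction energy of -61.4 kcal/mol; with zero-point energy it stands at -56.6 kcal/mol: a correction of +4.8 kcal/mol. The correction is a change in zero-point energy, the energy that every vibration keeps even at absolute zero: where two molecules join, part of their translation and rotation turns into new vibrations, which add to the product side's zero-point energy. Over 22,029 computed steps of every class in which two molecules become one (up to 28 non-hydrogen atoms), the middle one of the corrections is +4.5 kcal/mol; four in five stay between +3.4 kcal/mol and +5.6 kcal/mol; for a step whose class is not counted, that gives: electronic reaction energy plus 4.5 kcal/mol, margin 1.1 kcal/mol. That margin comes from the classes counted, most of them cycloadditions, and holds less often outside them. In this class by itself 61 steps are counted: a median correction of +3.7 kcal/mol, with four in five from +3.4 kcal/mol to +4.9 kcal/mol; the step told here stands inside that range. The reaction energy with zero-point energy of a further step of this class is estimated by its electronic reaction energy plus 3.7 kcal/mol, the margin being 1.2 kcal/mol (how far that range reaches from its median); both margins are on the correction between the two kinds of energy, neither on the level's own error. Worked on this step, the rule by the count of molecules gives -56.9 kcal/mol; computed: -56.6 kcal/mol; 0.3 kcal/mol apart, inside the count's margin of 1.1 kcal/mol. By the class's rule the estimate is -61.4 kcal/mol plus 3.7 kcal/mol, or -57.7 kcal/mol: a gap of 1.1 kcal/mol to the computed -56.6 kcal/mol, inside that rule's margin of 1.2 kcal/mol; of the two the rule by the count of molecules lands nearer.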